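Two structures meet in this case: the ring alkene `FC(F)[C:7]1=[CH:4]CCCC1`, whose C7 carries a difluoromethyl group and whose C4 carries one hydrogen, and `[CH:5]#[N+:8][CH2-:6]`, with one hydrogen on C5 and a methylene end at C6. N8 bears the formal positive charge and C6 the formal negative one. The whole step is drawn as `[CH:5]#[N+:8][CH2-:6].FC(F)[C:7]1=[CH:4]CCCC1>>FC(F)[C@@:7]12CCCC[C@@H:4]1[CH:5]=[N:8][CH2:6]2`. The step drawn here, read from left to right, is a 1,3-dipolar cycloaddition of a nitrile ylide to an alkene. The new bonds are C5-C4 and C6-C7, and C4-C7 drops to a single bond while C5-N8 drops from a triple to a double bond. The product holds a five-membered ring fused to the six-membered carbocycle.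

The forecaster reasoned that nitrile ylides add readily to plain alkenes. It thought that the difluoromethyl group would pull electron density out of the double bond and ease the addition. The forecaster also reasoned that C7 would end up quaternary and that this should work against the first effect. The forecaster concluded that the barrier would lie a little above that for a plain terminal alkene. Two pi bonds would be traded for two carbon-carbon sigma bonds, and the charge separation of the dipole should vanish. The forecaster expected a strongly favourable reaction energy, trimmed a little by the new fused ring and its quaternary carbon.

The first question is how high the saddle point stands. Energies are given in electronic energy at ωB97M-V/def2-TZVP//B3LYP-D3(BJ)/def2-SVP in the gas phase and a barrier is counted from the separated molecules, unless something else is named. The calculation arrives at a barrier of 10.3 kcal/mol in electronic energy above the separated molecules at ωB97M-V/def2-TZVP//B3LYP-D3(BJ)/def2-SVP in the gas phase. The blind forecast of 13.0 kcal/mol for the barrier in electronic energy above the separated molecules at ωB97M-V/def2-TZVP//B3LYP-D3(BJ)/def2-SVP in the gas phase lies 2.7 kcal/mol over the calculated value.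

The two partners also form a complex, which offers a second starting point. That start carries a barrier of 15.4 kcal/mol in electronic energy above the complex of the two partners at ωB97M-V/def2-TZVP//B3LYP-D3(BJ)/def2-SVP in the gas phase. Counted from the complex of the two partners the barrier in electronic energy at B3LYP-D3(BJ)/def2-SVP in the gas phase is 7.1 kcal/mol higher than counted from the separated molecules. One caution: in a basis of this size each partner borrows the other's basis functions once the two are close, which lowers the complex and the transition state by a few kcal/mol against the separated molecules (basis-set superposition).

The next question concerns the method behind the energy. On the geometries optimised at B3LYP-D3(BJ)/def2-SVP, the saddle point's and those of the minima on both sides, the barrier in electronic energy above the separated molecules in the gas phase comes to 6.9 kcal/mol at B3LYP-D3(BJ)/def2-SVP, 9.8 kcal/mol at B3LYP-D3(BJ)/def2-TZVP, 8.5 kcal/mol at M06-2X/6-311+G(d,p) and 10.3 kcal/mol at ωB97M-V/def2-TZVP. Two shifts can be read from the same geometries. Set against B3LYP-D3(BJ)/def2-SVP, B3LYP-D3(BJ)/def2-TZVP//B3LYP-D3(BJ)/def2-SVP raises the barrier, counted from the separated molecules, by 2.9 kcal/mol; both barriers are in electronic energy in the gas phase. Set against B3LYP-D3(BJ)/def2-SVP, M06-2X/6-311+G(d,p)//B3LYP-D3(BJ)/def2-SVP raises the barrier, counted from the separated molecules, by 1.6 kcal/mol; both barriers are in electronic energy in the gas phase.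

The step ends at the product. The path closes with a reaction energy that comes to -68.8 kcal/mol in electronic energy between the minima at the two ends of the path at ωB97M-V/def2-TZVP//B3LYP-D3(BJ)/def2-SVP in the gas phase. Beside it stands a reaction energy that comes to -61.0 kcal/mol in electronic energy between the minima at the two ends of the path at B3LYP-D3(BJ)/def2-SVP in the gas phase. The separated sides show a reaction energy that comes to -74.4 kcal/mol in electronic energy between the separate, relaxed molecules of the two sides at ωB97M-V/def2-TZVP//B3LYP-D3(BJ)/def2-SVP in the gas phase. The blind forecast of -50.0 kcal/mol for the reaction energy in electronic energy between the separate, relaxed molecules of the two sides at ωB97M-V/def2-TZVP//B3LYP-D3(BJ)/def2-SVP in the gas phase lies 24.4 kcal/mol over the calculated value.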